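Let us begin with what the forecaster could see, and what not. It had the two drawn structures, the list of bonds that change, and the question. It saw no number of the calculation.

Look at the reactant yourself: `O[C@H:2]1[C@H]2C[O:7][C@H:8]21`. A three-membered carbon ring shares one edge with a four-membered ring that holds O7. C2 carries the hydroxyl group, and C8 sits next to O7 and carries H8. Now the product: `O[CH2:2][C@H]1C[O+:7]=[C-:8]1`. What has to happen? C2-C8 breaks, so the three-membered ring opens. C8-H8 breaks and C2-H8 forms, so the hydrogen moves to the neighbouring carbon. C2 ends up as a hydroxymethyl carbon with two hydrogens, and C8 is drawn with a formal negative charge beside a formally positive O7. The three reacting atoms, C2, C8 and H8, make a ring of three at the transition state.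

How did the forecaster reason from there? The forecaster thought that a product with such a carbon, still inside a four-membered ring, would lie well above the reactant. It reasoned that the transition state should therefore look like the product. The forecaster argued that H8 could bridge only once the small ring had opened, so the ring bond was expected to be largely gone at the saddle point. The hydrogen was expected to stand near the middle of its journey, leaning toward C2. On the barrier, the forecaster held that the hydroxyl group would help C2 somewhat, but that cutting a carbon-carbon bond to leave such a carbon should remain costly.

Now to the geometry of the saddle point. The calculation gives lengths of 1.33 Å for C2-H8 and 1.35 Å for C8-H8 and 1.96 Å for C2-C8 at the transition state. For the starting values, take C2-C8 measuring 1.49 Å at the reactant end of the path and C8-H8 measuring 1.09 Å. What moves in the imaginary mode? The calculation finds a single imaginary frequency of 1120i cm-1, and of the stretching of the three forming and breaking bonds in the imaginary mode, C2-H8 makes up 51%, while of the stretching of the three forming and breaking bonds in the imaginary mode, C2-C8 makes up 1%.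

How far have the bonds changed? A word on definitions: bond orders are Wiberg bond orders in the IAO basis and charges are IAO charges, at B3LYP-D3(BJ)/def2-SVP. By that count, on average the three forming and breaking bonds stand at 50% of their change in bond order at the transition state. For the shape of the path, along the path the bonds change in one stage.

Then the energy, and again a convention comes with it: energies are given in electronic energy at M06-2X/def2-TZVP//B3LYP-D3(BJ)/def2-SVP in the gas phase, unless something else is named, and a barrier is counted from the minimum at the reactant end of the path. The calculation gives a 57.9 kcal/mol barrier in electronic energy above the minimum at the reactant end of the path at M06-2X/def2-TZVP//B3LYP-D3(BJ)/def2-SVP in the gas phase. Across the whole step it gives a reaction energy of 30.6 kcal/mol in electronic energy between the minima at the two ends of the path at M06-2X/def2-TZVP//B3LYP-D3(BJ)/def2-SVP in the gas phase.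

You can now go through the guesses one at a time. On the bond to the migrating hydrogen: the blind forecast of 1.40 Å for C2-H8 at the transition state came out 0.07 Å too long, which counts as a hit. On the ring bond: the forecast of 2.15 Å for C2-C8 came out 0.19 Å too long. On the place of the saddle point along the path: the blind forecast that the transition state would be late does not hold: the saddle point is central. On the height of the climb: the blind forecast of 48.0 kcal/mol for the barrier in electronic energy above the minimum at the reactant end of the path at M06-2X/def2-TZVP//B3LYP-D3(BJ)/def2-SVP in the gas phase came out 9.9 kcal/mol too low.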